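Student: In `C=C(OC)OCC(=C)C1CC1`, how does the allyl group get from oxygen to carbon, and how high is the hill on the way?

Start with what the drawing shows. Here is the reactant with its labels: `CO[C:4](=[CH2:6])[O:8][CH2:5][C:7](C1CC1)=[CH2:9]`. C4 carries a methoxy group, a double bond to the methylene C6, and the oxygen O8. O8 is joined to the methylene C5, and C5 is attached to C7. C7 bears a cyclopropyl ring of three carbons and a double bond to the methylene C9. In the product, `CO[C:4]([CH2:6][CH2:9][C:7](C1CC1)=[CH2:5])=[O:8]`, the chain is joined differently. C6-C9 forms. O8-C5 breaks. C4-O8 rises to a double bond, and so does C5-C7. C6-C4 drops to a single bond, as does C7-C9. The reacting atoms C6, C4, O8, C5, C7 and C9 form a ring of six atoms at the transition state, and its shape here is a boat.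

A forecaster who saw only these structures made four guesses. The forecaster reasoned that the methoxy group on C4 should stabilise positive character at C4 once the carbon-oxygen bond lengthens, and that this should bring the barrier down relative to a plain allyl vinyl ether. It thought that the cyclopropyl group could support developing positive or radical character at C7, a mistaken premise, since cleavage at oxygen would put that character on the ends of the allyl unit, C5 and C9, and not on its middle carbon. From both groups the forecaster concluded that cleavage at oxygen should run ahead of the joining of the two methylene carbons. The boat shape was expected to cost extra energy through eclipsing and repulsion between the ends, so the forecaster expected the donor's help to be cancelled in the barrier. It also expected all the bonds to change in a single event, with no intermediate, and the transition state was expected to lie midway.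

Now walk along the path. Two conventions come in here: barriers are counted from the minimum at the reactant end of the path; unless something else is named they are given in electronic energy, in the gas phase, at B3LYP-D3(BJ)/def2-SVP, and bond orders are Wiberg bond orders in the IAO basis.

The top of the hill is the natural place to begin. The calculation finds a 21.9 kcal/mol barrier in electronic energy above the minimum at the reactant end of the path at B3LYP-D3(BJ)/def2-SVP in the gas phase, and beside it stands a 27.3 kcal/mol barrier in electronic energy above the minimum at the reactant end of the path at ωB97M-V/def2-TZVP//B3LYP-D3(BJ)/def2-SVP in the gas phase. On the height of the hill, the blind forecast of 28.0 kcal/mol for the barrier in electronic energy above the minimum at the reactant end of the path at B3LYP-D3(BJ)/def2-SVP in the gas phase came out 6.1 kcal/mol too high.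

Where on the path is that top? The transition state comes at 34% of the stretch of the path in which the bonds change. The blind forecast that the transition state would be central does not hold: judged by how far the bond changes have come, the transition state is early.

Past the top, look at the lengths and bond orders between the methylene carbons and at the oxygen: at 52% of the stretch of the path in which the bonds change the electronic energy at B3LYP-D3(BJ)/def2-SVP in the gas phase is 17.4 kcal/mol above the minimum at the reactant end of the path, with C6-C9 at 2.34 Å (bond order 0.49), O8-C5 at 2.08 Å (0.23). Which of the two moves when? As for the sequence, the blind forecast that O8-C5 would change before C6-C9 along the path holds: along the path C6-C9 lags behind O8-C5.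

What remains is to ask whether anything interrupts the way to the product. Regarding the profile as a whole, the forecast that the path would run in one stage holds: the path has a single stage. Finally, look at the product end, where the two methylene carbons stand close and the oxygen has left C5: at 99% of the stretch of the path in which the bonds change the electronic energy at B3LYP-D3(BJ)/def2-SVP in the gas phase is 19.7 kcal/mol below the minimum at the reactant end of the path, with C6-C9 at 1.67 Å (bond order 0.93), O8-C5 at 2.46 Å (0.02).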